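`COC(=O)c1ccc([C:3]#[N+:4][CH-:1]/[CH:8]=[N:7]/C)cc1`

Of the bonds C3-N7, C3-N4, C1-C8 and C8-N7, which have to be made and which have to be broken in `COC(=O)c1ccc([C:3]#[N+:4][CH-:1]/[CH:8]=[N:7]/C)cc1>>COC(=O)c1ccc(-[c:3]2[n:7](C)[cH:8][cH:1][n:4]2)cc1`?

As drawn, from left to right, this step is a ring closure of a C-imidoyl nitrile ylide to an imidazole.

The new bond is C3-N7, and the drawing breaks no bond. In the Kekulé drawing of the product, C3-N4 drops from a triple bond to a double bond. C8-N7 drops to a single bond. C1-C8 rises to a double bond.

What is the reactant? It is an open chain on a benzene ring, which carries a methyl ester group and C3 para to each other. C3 is triply bonded to N4, N4 is singly bonded to C1, C1 is singly bonded to C8, and C8 is doubly bonded to N7. N4 bears the formal plus charge and C1 the formal minus charge.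

What is the product? It is a molecule with no formal charges and a five-membered ring of three carbons and two nitrogens. The ring runs from C3 through N7, C8, C1 and N4 back to C3.

What sits at the reacting atoms? C3 bears the benzene ring and no hydrogen. N7 bears a methyl group. C1 and C8 each bear one hydrogen. N4 bears no hydrogen and no substituent.

A solvent model enters by single points alone, on the geometries optimised in the gas phase; one level serves throughout, B3LYP-D3(BJ)/def2-SVP, and the energies are electronic; each barrier stands above the reactant at its lowest located minimum.

In the gas phase this step's barrier is 1.4 kcal/mol; in a conductor-like polarizable continuum model of toluene it is 1.9 kcal/mol; the shift with the change of medium is +0.5 kcal/mol.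

Among the steps counted for the class, 77 in all, the median shift of the barrier is +0.5 kcal/mol; eight of ten lie between +0.2 kcal/mol and +0.7 kcal/mol; this step belongs to those counted and lies within that span.

Should a further step of the class come up, the estimate of the barrier in the conductor-like model of toluene is the value in the gas phase plus 0.5 kcal/mol; the margin that goes with the estimate is 0.3 kcal/mol, the span's greatest distance from the median; what the margin covers is the shift's spread among the counted steps, not a model's error; the margin of this class is larger than half of its median shift (0.3 kcal/mol against 0.5 kcal/mol): in eight of ten counted steps the barrier shifts the same way, by +0.2 kcal/mol at one end and +0.7 kcal/mol at the other, so the class gives the direction and not the size.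

Put to this step, the rule gives 1.4 kcal/mol plus 0.5 kcal/mol, or 1.9 kcal/mol: to the tenth the barrier computed in the conductor-like model of toluene; with nothing added the gap would be 0.5 kcal/mol.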